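`C=C/[CH:9]=[N+:3](/C)[O-:4].C[C:5](C)=[CH:6][N+](=O)[O-]`

Five atoms make up the ring in which the bonds change: C9, N3 and O4 of `C=C/[CH:9]=[N+:3](/C)[O-:4]`, and C5 and C6 of `C[C:5](C)=[CH:6][N+](=O)[O-]`. C9 carries the vinyl group and N3 a methyl group; C6 carries the nitro group and C5 the two methyl groups. A careful reader wants to know at once which end of the alkene meets which end of the dipole, and the structures leave two pairings open. One pairing is this reaction: `C=C/[CH:9]=[N+:3](/C)[O-:4].C[C:5](C)=[CH:6][N+](=O)[O-]>>C=C[C@@H:9]1[N:3](C)[O:4][C:5](C)(C)[C@H:6]1[N+](=O)[O-]`. In it C9-C6 forms and O4-C5 forms, and the nitro-bearing carbon ends up bound to carbon. The other pairing is this reaction: `C=C/[CH:9]=[N+:3](/C)[O-:4].C[C:5](C)=[CH:6][N+](=O)[O-]>>C=C[C@H:9]1[N:3](C)[O:4][C@H:6]([N+](=O)[O-])[C:5]1(C)C`. In it C9-C5 forms and O4-C6 forms, and the nitro-bearing carbon ends up bound to oxygen. On either drawing C9-N3 drops to a single bond and C5-C6 drops to a single bond. Each pairing also comes in two shapes of transition state, endo and exo, with the nitro group as the reference. That gives four paths, named endo nitro-bearing carbon at carbon, exo nitro-bearing carbon at carbon, endo nitro-bearing carbon at oxygen and exo nitro-bearing carbon at oxygen.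

What has to be known? Does the pairing change the barrier? Does endo against exo change it? And what, at the transition state, differs from one path to another?

The terms need fixing for what comes: the bond orders are of Wiberg's kind, in the IAO basis and the charges are IAO charges, at B3LYP-D3(BJ)/def2-SVP.

What do the two new bonds measure at the saddle point? For the pairing at carbon, the calculation has 2.20 Å for C9-C6 and 1.86 Å for O4-C5 at the transition state of the endo nitro-bearing carbon at carbon path, and beside it 2.25 Å for C9-C6 and 1.86 Å for O4-C5 at the transition state of the exo nitro-bearing carbon at carbon path. Is one new bond in the exo structure ahead of the other? At the transition state of the exo nitro-bearing carbon at carbon path, C9-C6 is less advanced than O4-C5. The pairing at oxygen has to be measured separately. There the optimised structures have 2.08 Å for C9-C5 and 1.97 Å for O4-C6 at the transition state of the endo nitro-bearing carbon at oxygen path, and beside it 2.07 Å for C9-C5 and 2.00 Å for O4-C6 at the transition state of the exo nitro-bearing carbon at oxygen path. Where along the way do these saddle points stand? The transition state is central in all four paths.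

Distances are geometry, and the question of height needs energies. Here the level is ωB97M-V/def2-TZVP//B3LYP-D3(BJ)/def2-SVP in the gas phase, energies are told in electronic energy and a barrier is measured from the separated molecules, save where something else is named. What barrier does each path have? In rising order of the barrier in electronic energy above the separated molecules at ωB97M-V/def2-TZVP//B3LYP-D3(BJ)/def2-SVP in the gas phase: the endo nitro-bearing carbon at carbon path, 8.7 kcal/mol, and the exo nitro-bearing carbon at carbon path, 9.6 kcal/mol, about the same; the endo nitro-bearing carbon at oxygen path, 18.4 kcal/mol, and the exo nitro-bearing carbon at oxygen path, 18.8 kcal/mol, about the same. How wide is the whole spread? The series shows a range of 10.1 kcal/mol between the lowest and the highest value of the barrier in electronic energy above the separated molecules at ωB97M-V/def2-TZVP//B3LYP-D3(BJ)/def2-SVP in the gas phase in the series.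

Now the pairs, one at a time. Inside the pairing at carbon, the barrier in electronic energy above the separated molecules at ωB97M-V/def2-TZVP//B3LYP-D3(BJ)/def2-SVP in the gas phase of the endo nitro-bearing carbon at carbon path and that of the exo nitro-bearing carbon at carbon path lie 0.9 kcal/mol apart, which counts as about the same. Can one of those two be named? The endo nitro-bearing carbon at carbon path and the exo nitro-bearing carbon at carbon path lie too close to name a winner. Across the pairings, the barrier in electronic energy above the separated molecules at ωB97M-V/def2-TZVP//B3LYP-D3(BJ)/def2-SVP in the gas phase of the endo nitro-bearing carbon at carbon path lies 9.7 kcal/mol below that of the endo nitro-bearing carbon at oxygen path. The second comparison across the pairings brings in the remaining path: the barrier in electronic energy above the separated molecules at ωB97M-V/def2-TZVP//B3LYP-D3(BJ)/def2-SVP in the gas phase of the endo nitro-bearing carbon at carbon path lies 10.1 kcal/mol below that of the exo nitro-bearing carbon at oxygen path.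

A barrier is only one side of a reaction, and the products need a check as well. What energy lies between the two sides of each reaction? In rising order of the reaction energy in electronic energy between the separate, relaxed molecules of the two sides at ωB97M-V/def2-TZVP//B3LYP-D3(BJ)/def2-SVP in the gas phase: the endo nitro-bearing carbon at oxygen path, -33.7 kcal/mol, and the endo nitro-bearing carbon at carbon path, -33.6 kcal/mol, about the same; the exo nitro-bearing carbon at oxygen path, -31.9 kcal/mol, and the exo nitro-bearing carbon at carbon path, -31.0 kcal/mol, about the same.

That leaves the charges at the saddle points. Start with the alkene atoms: the calculation has C6 with a charge of -0.18 e at the transition state of the endo nitro-bearing carbon at carbon path and C5 with a charge of 0.15 e. Its exo counterpart has C6 with a charge of -0.18 e at the transition state of the exo nitro-bearing carbon at carbon path and C5 with a charge of 0.15 e. The pairing at oxygen needs its own look, with C5 with a charge of 0.00 e at the transition state of the endo nitro-bearing carbon at oxygen path and C6 with a charge of -0.03 e. Its exo counterpart has C5 with a charge of 0.00 e at the transition state of the exo nitro-bearing carbon at oxygen path and C6 with a charge of -0.04 e. Next come the two atoms of the dipole that take up new bonds. For the carbon atom, in rising order of the charge on C9 at the transition state: the endo nitro-bearing carbon at oxygen path, -0.04 e, and the exo nitro-bearing carbon at oxygen path, -0.04 e, about the same; the endo nitro-bearing carbon at carbon path, 0.00 e, and the exo nitro-bearing carbon at carbon path, 0.00 e, about the same. For the oxygen atom, in rising order of the charge on O4 at the transition state: the endo nitro-bearing carbon at carbon path, -0.40 e, and the exo nitro-bearing carbon at carbon path, -0.40 e, about the same; the endo nitro-bearing carbon at oxygen path, -0.37 e, and the exo nitro-bearing carbon at oxygen path, -0.37 e, about the same.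

Does the charge on C9 at the transition state go along with the barrier here?

Among the four paths, in every pair that differs in both, the lower barrier in electronic energy above the separated molecules at ωB97M-V/def2-TZVP//B3LYP-D3(BJ)/def2-SVP in the gas phase goes with the less negative charge on C9 at the transition state.

And the charge on O4 at the transition state?

Among the four paths, in every pair that differs in both, the lower barrier in electronic energy above the separated molecules at ωB97M-V/def2-TZVP//B3LYP-D3(BJ)/def2-SVP in the gas phase goes with the more negative charge on O4 at the transition state.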